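The question: for the step `C[N:8]([CH3:9])[CH2:5][C:2](C)(N)O>>C[N+:8](=[CH2:9])[CH2-:5].C[C@@H:2](N)O`, how high is the barrier, how long are the changing bonds at the transition state, and where on the path does that transition state stand?

The forecaster pictured a hydrogen shift coupled to a carbon-carbon fragmentation. As drawn, C2 bears a methyl group, an amino group and a hydroxyl group, and C5 links it to N8, which carries a further methyl group and the methyl carbon C9. C2-H9 forms, C2-C5 and C9-H9 break, and C9-N8 rises to a double bond. The fragments are `[CH2:9]=[N+:8]([CH2-:5])C`, with formal charges on N8 and C5, and `C[C@@H:2](N)O`, which has the former H9 on C2. The reacting atoms H9, C9, N8, C5 and C2 form a ring of five atoms at the transition state.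

The forecaster reasoned that C2 would turn electron poor as C2-C5 stretched and that its amino and hydroxyl groups should stabilise it with their lone pairs. It reasoned that C5 would keep the electron pair next to a nitrogen that becomes positive. The forecaster thought that this push and pull would lower the cost somewhat. It judged that a fragmentation into a charge-separated fragment should still be strongly uphill. The forecaster concluded that so uphill a step should have a transition state that resembles the products, and that this transition state would be late. It expected C2-C5 to be largely broken at that point and C9-H9 to be clearly stretched. The barrier should stay beneath that of a pure homolysis because lone pairs would stabilise both fragments.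

The calculation takes up the lengths of the changing bonds. The breaking carbon-carbon bond shows a C2-C5 distance of 1.55 Å at the reactant end of the path and a C2-C5 distance of 2.68 Å at the transition state. The forecast of 2.35 Å for C2-C5 came out 0.33 Å too short. The hydrogen on the methyl carbon stands at a C9-H9 distance of 1.11 Å at the reactant end of the path and a C9-H9 distance of 1.27 Å at the transition state. The forecast of 1.35 Å for C9-H9 came out 0.08 Å too long, which counts as a hit. On the receiving carbon, the computed path has a C2-H9 distance of 1.58 Å and a C2-H9 distance of 1.10 Å at the product end of the path.

How far have the bonds come at the saddle point? By bond order is meant the Wiberg bond order in the IAO basis, by charge the IAO charge, at B3LYP-D3(BJ)/def2-SVP. The bond order of C2-C5 at the transition state, 0.30, is smaller than that of C9-H9, 0.61. The forming bond has a bond order of 0.32 for C2-H9 at the transition state, and the two nitrogen bonds have a bond order of 1.40 for C5-N8 and a bond order of 1.10 for C9-N8. C2-C5 stands at 68% of its change in bond order, C9-H9 stands at 35% of its change in bond order, and C2-H9 stands at 35% of its change in bond order. The three forming and breaking bonds have made 46% of their change in bond order on average. Along the path the bonds change in one stage, and along the path C9-H9 and C2-H9 change together. On the position of the saddle point: the blind forecast that the transition state would be late does not hold: this is a central transition state.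

The energies remain. For these, the level is ωB97M-V/def2-TZVP//B3LYP-D3(BJ)/def2-SVP in the gas phase and the energies are given in electronic energy, unless something else is named; a barrier is counted from the minimum at the reactant end of the path. The step carries a reaction energy of 47.5 kcal/mol in electronic energy between the minima at the two ends of the path at ωB97M-V/def2-TZVP//B3LYP-D3(BJ)/def2-SVP in the gas phase. The barrier in electronic energy above the minimum at the reactant end of the path in the gas phase, always with the saddle point and the minima on both sides as optimised at B3LYP-D3(BJ)/def2-SVP, comes to 77.7 kcal/mol at B3LYP-D3(BJ)/def2-SVP, 84.4 kcal/mol at M06-2X/def2-TZVP and 84.9 kcal/mol at ωB97M-V/def2-TZVP. The blind forecast of 58.0 kcal/mol for the barrier in electronic energy above the minimum at the reactant end of the path at ωB97M-V/def2-TZVP//B3LYP-D3(BJ)/def2-SVP in the gas phase came out 26.9 kcal/mol too low.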